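Before trusting any barrier, ask what the drawing alone tells. In `FC(F)(F)[c:8]1c[cH:6][cH:12][cH:1][c:9]1[O:3][CH2:7][CH:2]=[CH2:11]` a six-membered carbon ring carries an allyloxy group on C9 and a trifluoromethyl group on the neighbouring C8. On the other side of C9 stands C1, which bears only a hydrogen. The oxygen O3 is tied to the methylene carbon C7, then come C2 and the terminal methylene carbon C11.

What has to change to reach `FC(F)(F)[C:8]1=C[CH:6]=[CH:12][C@@H:1]([CH2:11][CH:2]=[CH2:7])[C:9]1=[O:3]`? C1-C11 forms, and O3-C7 breaks. C9-O3 rises to a double bond, and so a ketone stands where the ether was. C7-C2 rises to a double bond, while C2-C11 drops to a single bond, so the allyl chain ends up attached by its other end. C1 becomes a saturated carbon with a hydrogen and the allyl group on it, and the ring of the product is drawn as a dienone.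

What does the saddle point look like? Six of the labelled atoms, C1, C9, O3, C7, C2 and C11, form a ring there, in a chair shape, and some of the bonds that change lie outside that ring.

What must be fixed before an energy means anything? The convention: the level is B3LYP-D3(BJ)/def2-SVP in the gas phase and the energies are given in electronic energy, unless something else is named; a barrier is counted from the reactant at its lowest located minimum. The saddle point and the minima on both sides were optimised at that level, and each other level is a single point on those structures.

How does the barrier differ at the other levels? Take the shifts in turn. For one of the two, set against B3LYP-D3(BJ)/def2-SVP, ωB97M-V/def2-TZVP//B3LYP-D3(BJ)/def2-SVP raises the barrier, counted from the reactant at its lowest located minimum, by 6.2 kcal/mol, both in electronic energy in the gas phase. For the other, set against B3LYP-D3(BJ)/def2-SVP, ωB97X-D/6-311+G(d,p)//B3LYP-D3(BJ)/def2-SVP raises the barrier, counted from the reactant at its lowest located minimum, by 4.7 kcal/mol, both in electronic energy in the gas phase.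

And how high is the barrier itself in each case? According to the calculation, the barrier in electronic energy above the reactant at its lowest located minimum in the gas phase, always with the saddle point and the minima on both sides as optimised at B3LYP-D3(BJ)/def2-SVP, comes to 32.9 kcal/mol at B3LYP-D3(BJ)/def2-SVP, 39.2 kcal/mol at ωB97M-V/def2-TZVP and 37.6 kcal/mol at ωB97X-D/6-311+G(d,p).

Where does the product lie relative to the reactant? At the geometry's own level the step has a 12.1 kcal/mol reaction energy in electronic energy between the separate, relaxed molecules of the two sides at B3LYP-D3(BJ)/def2-SVP in the gas phase. The second level yields a 10.2 kcal/mol reaction energy in electronic energy between the separate, relaxed molecules of the two sides at ωB97M-V/def2-TZVP//B3LYP-D3(BJ)/def2-SVP in the gas phase. With the third comes an 8.3 kcal/mol reaction energy in electronic energy between the separate, relaxed molecules of the two sides at ωB97X-D/6-311+G(d,p)//B3LYP-D3(BJ)/def2-SVP in the gas phase.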